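Two molecules meet in `Fc1ccc([N:4]=[N+:9]=[N-:7])cc1.C[Se][CH:6]=[CH2:5]>>C[Se][C@H:6]1[N:7]=[N:9][N:4](c2ccc(F)cc2)[CH2:5]1`. In the azide, N4 carries the fluorophenyl ring, N9 stands in the middle with the formal positive charge, and N7 is the bare end with the formal negative charge. In the alkene, C6 carries a hydrogen and the selenium with its methyl group, while C5 is a plain methylene end.

What must change can be read from the product. N4-C5 forms and N7-C6 forms, and these two new bonds close a five-membered ring of C5, C6, N7, N9 and N4. C5-C6 drops to a single bond. N4-N9 drops to a single bond as well. The fluorophenyl ring stays on N4, and the selenium group stays on C6, which is now bonded to N7. As drawn, from left to right, this step is a 1,3-dipolar cycloaddition of an azide to an alkene.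

At which level was the saddle point found? The saddle point of this step and the minima on both sides were optimised at B3LYP-D3(BJ)/def2-SVP in the gas phase, and two other levels were then applied as single points on those structures. How high does the saddle point stand, and how far does that number differ from level to level? Energies are given in electronic energy at B3LYP-D3(BJ)/def2-SVP in the gas phase and a barrier is counted from the separated molecules, unless something else is named.

Begin with the level that changes the basis set alone. Set against B3LYP-D3(BJ)/def2-SVP, B3LYP-D3(BJ)/6-31G(d)//B3LYP-D3(BJ)/def2-SVP lowers the barrier, counted from the separated molecules, by 2.2 kcal/mol; both barriers are in electronic energy in the gas phase.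

Now take the level that changes the method and keeps the basis set. Set against B3LYP-D3(BJ)/def2-SVP, ωB97X-D/def2-SVP//B3LYP-D3(BJ)/def2-SVP raises the barrier, counted from the separated molecules, by 4.5 kcal/mol; both barriers are in electronic energy in the gas phase.

What, then, are the barriers themselves? The starting point for both shifts is a 15.1 kcal/mol barrier at B3LYP-D3(BJ)/def2-SVP in the gas phase, in electronic energy, above the separated molecules. The calculation with the other basis set gives a 12.9 kcal/mol barrier at B3LYP-D3(BJ)/6-31G(d)//B3LYP-D3(BJ)/def2-SVP in the gas phase, in electronic energy, above the separated molecules. The third level yields a 19.6 kcal/mol barrier at ωB97X-D/def2-SVP//B3LYP-D3(BJ)/def2-SVP in the gas phase, in electronic energy, above the separated molecules.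

What separates the product from the two reactants in energy? The geometry's own level has a -28.7 kcal/mol reaction energy at B3LYP-D3(BJ)/def2-SVP in the gas phase, in electronic energy, between the separate, relaxed molecules of the two sides. With the other basis set, the step comes out at a -31.3 kcal/mol reaction energy at B3LYP-D3(BJ)/6-31G(d)//B3LYP-D3(BJ)/def2-SVP in the gas phase, in electronic energy, between the separate, relaxed molecules of the two sides. The third level ends on a -34.5 kcal/mol reaction energy at ωB97X-D/def2-SVP//B3LYP-D3(BJ)/def2-SVP in the gas phase, in electronic energy, between the separate, relaxed molecules of the two sides.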